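In `C/[CH:1]=[N+:5](/C)[CH2-:9]` the carbon C1 carries a methyl group and one hydrogen and is drawn with a double bond to the positively charged N5. N5 bears a methyl group of its own and the methylene carbon C9, which holds the formal negative charge. The second molecule, `C[CH3:4]`, offers nothing but saturated carbon: C4 is bonded to a methyl group and to H4. In the product `C[CH2:1][N:5](C)[CH2:9][CH2:4]C` C9 is bonded to C4, and the former H4 sits on C1. Two bonds form, C9-C4 and C1-H4, and one bond, C4-H4, breaks. C1-N5 drops to a single bond, and the formal charges on N5 and C9 are gone in the neutral amine. At the saddle point the reacting atoms C1, N5, C9, C4 and H4 make up a ring of five atoms. The geometries of the saddle point and of the minima on both sides were optimised at B3LYP-D3(BJ)/def2-SVP, and every other level enters as a single point on these geometries. How high is the barrier for inserting the three-atom unit into a bond between carbon and hydrogen of an alkane? How far does that number differ at each of the other levels? The convention comes before any energy: the level is B3LYP-D3(BJ)/def2-SVP in the gas phase and the energies are given in electronic energy, unless something else is named; a barrier is counted from the separated molecules. The same method without the D3(BJ) term is taken up next: in electronic energy in the gas phase, the change from B3LYP-D3(BJ)/def2-SVP to B3LYP/def2-SVP//B3LYP-D3(BJ)/def2-SVP raises the barrier, counted from the separated molecules, by 5.8 kcal/mol. For the third level, in electronic energy in the gas phase, the change from B3LYP-D3(BJ)/def2-SVP to M06-2X/def2-TZVP//B3LYP-D3(BJ)/def2-SVP raises the barrier, counted from the separated molecules, by 5.2 kcal/mol. The barriers themselves stand in the same order of levels: with the saddle point and the minima on both sides kept as optimised at B3LYP-D3(BJ)/def2-SVP, the barrier in electronic energy above the separated molecules in the gas phase comes to 35.1 kcal/mol at B3LYP-D3(BJ)/def2-SVP, 40.9 kcal/mol at B3LYP/def2-SVP and 40.3 kcal/mol at M06-2X/def2-TZVP.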